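On the nitrone `C=CC[N+:4](=[CH2:6])[O-:1]`, an allyl group sits on N4, the methylene carbon C6 is double-bonded to N4 and carries two hydrogens, and O1 is a terminal oxygen on N4. On the alkyne `CS[C:3]#[CH:8]`, a methylthio group sits on C3 and a hydrogen on C8. The product as drawn is `C=CC[N:4]1[CH2:6][C:3](SC)=[CH:8][O:1]1`. As drawn, from left to right, this step is a 1,3-dipolar cycloaddition of a nitrone to an alkyne.

Where do the formal charges lie? N4 carries the positive charge and O1 the negative charge, and the alkyne is uncharged. C6, N4 and O1 make up the three-atom unit of the nitrone, with C6 and O1 at its two ends. C3 and C8 are the two carbons of the triple bond.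

Which atoms pair up? Two bonds form, both between the two molecules. C6-C3 is a new bond from the methylene carbon to the carbon bearing sulfur, and O1-C8 is a new bond from the oxygen to the carbon bearing hydrogen.

What becomes of the multiple bonds at these atoms? C6-N4 drops to a single bond. C3-C8 drops to a double bond.

Which parts stand outside the change as drawn? The allyl group keeps its carbon-carbon double bond and its link to N4, and the methylthio group stays on C3 through its sulfur.

What is new in the product? A five-membered ring of O1, N4, C6, C3 and C8 has closed. C3 now bears the methylthio group and C6, C8 bears its hydrogen and O1, and N4, now neutral, bears the allyl group.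

The geometries come from B3LYP-D3(BJ)/def2-SVP; the barriers, electronic energies in the gas phase, count from the separated molecules. This step's barrier is 11.4 kcal/mol at M06-2X/def2-TZVP and 10.5 kcal/mol at ωB97M-V/def2-TZVP: it moves by -0.9 kcal/mol. The 194 steps of its class computed alike show -1.2 kcal/mol in the median for that change, eight of ten between -1.9 kcal/mol and -0.8 kcal/mol: this step lies inside that span. A next step of this class computed alike: its barrier at M06-2X/def2-TZVP plus the class's median, give or take 0.7 kcal/mol, is what to expect at ωB97M-V/def2-TZVP: it held in eight of ten or more of these steps. On this step itself 11.4 kcal/mol with the median added gives 10.2 kcal/mol, 0.3 kcal/mol from the 10.5 kcal/mol at ωB97M-V/def2-TZVP: within that allowance; without the median added the miss is 0.9 kcal/mol; this step is itself among the 194 steps counted.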